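The question is what the transition state and the barrier of the step `CO[B:1](OC)[CH2:2]/[CH:5]=[CH:9]/Oc1ccccc1>>CO[B:1](OC)[C@@H:9](Oc1ccccc1)[CH:5]=[CH2:2]` look like, and how a forecast made from the structures alone compares with the calculation. The forecaster could see the structures and the bonds that change; it could see no number of the calculation.

In the reactant, B1 carries two methoxy groups and is bonded to C2. The double bond joins C5 and C9, and C9 carries the phenoxy group. In the product, B1 is bonded to C9, the carbon that bears the phenoxy group, and the double bond joins C2 and C5 at the end of the chain. B1-C2 breaks and B1-C9 forms. C5-C9 drops to a single bond and C2-C5 rises to a double bond. As drawn, from left to right, this step is a 1,3-borotropic shift of an allylboron compound.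

The forecaster reasoned that the empty p orbital on boron should allow a bridge between C2 and C9. The forecaster reasoned that the two methoxy groups would donate lone-pair density into that orbital, and that this would weaken the bridging and raise the barrier. It expected a nearly symmetric bridged transition state with boron roughly equidistant from C2 and C9. Both distances should be well stretched beyond a normal carbon-boron single bond. The forecaster reasoned that the phenoxy donor on C9 should make B1-C9 a touch longer than B1-C2, since C9 would carry more of the positive charge. It concluded that the transition state should be central.

Now the calculation, beginning with the geometry. Take the breaking bond: the optimised structures give a B1-C2 distance of 1.59 Å at the reactant end of the path and a B1-C2 distance of 1.91 Å at the transition state. The forecast of 2.05 Å for B1-C2 is 0.14 Å longer than the calculated value and counts as a hit. For the forming bond the calculation gives a B1-C9 distance of 1.60 Å at the product end of the path and a B1-C9 distance of 1.86 Å at the transition state. The forecast of 2.20 Å for B1-C9 is 0.34 Å longer than the calculated value. Side by side, B1-C2 at the transition state, 1.91 Å, is longer than B1-C9, 1.86 Å.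

The next question is how far the bonds have changed. Here charges are IAO charges and bond orders are Wiberg bond orders in the IAO basis, at B3LYP-D3(BJ)/def2-SVP. The two bonds to boron stand at a bond order of 0.49 for B1-C2 at the transition state and a bond order of 0.49 for B1-C9. Inside the allyl unit the computed structure has a bond order of 1.28 for C2-C5 and a bond order of 1.25 for C5-C9. In terms of progress, B1-C9 has made 53% of its change in bond order, and B1-C2 has made 49% of its change in bond order. The step has a synchronicity of 0.96 at the transition state, and on average the two forming and breaking bonds stand at 51% of their change in bond order at the transition state. On the position of the transition state, the blind forecast that the transition state would be central holds: the saddle point is central. B1-C9 and B1-C2 are about equally far along at the transition state, and the path has a single stage.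

The energies remain. For these, barriers are counted from the minimum at the reactant end of the path; unless something else is named they are given in electronic energy, in the gas phase, at ωB97M-V/def2-TZVP//B3LYP-D3(BJ)/def2-SVP. Between the two ends of the step the calculation reports a 3.1 kcal/mol reaction energy in electronic energy between the minima at the two ends of the path at ωB97M-V/def2-TZVP//B3LYP-D3(BJ)/def2-SVP in the gas phase. The climb comes out as a barrier of 41.6 kcal/mol in electronic energy above the minimum at the reactant end of the path at ωB97M-V/def2-TZVP//B3LYP-D3(BJ)/def2-SVP in the gas phase. The blind forecast of 36.0 kcal/mol for the barrier in electronic energy above the minimum at the reactant end of the path at ωB97M-V/def2-TZVP//B3LYP-D3(BJ)/def2-SVP in the gas phase lies 5.6 kcal/mol under the calculated value.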